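`C[C:2](=[O:8])[N:5](c1cccnc1)[Si:1](C)(C)C`

Three groups sit on the nitrogen N5 in `C[C:2](=[O:8])[N:5](c1cccnc1)[Si:1](C)(C)C>>C/[C:2]([O:8][Si:1](C)(C)C)=[N:5]\c1cccnc1`: the carbonyl carbon C2, the silicon Si1 with its three methyl groups, and a pyridine ring. The step drawn here, read from left to right, is a 1,3-shift of a silyl group from nitrogen to oxygen.

The molecule on the left is an amide. C2 bears a methyl group, a double bond to O8 and a single bond to N5. N5 has three single bonds, to C2, to Si1 and to a carbon of the pyridine ring, and it carries no hydrogen. That ring has six atoms, one of them a nitrogen, with one ring carbon between the point of attachment and the ring nitrogen. The ring nitrogen carries no label, and none of its bonds change in this step. Si1 has four single bonds, three to methyl carbons and one to N5. O8 is bonded to C2 alone. Neither side of the reaction carries a formal charge.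

Four bonds change between the labelled atoms. The Si1-N5 bond breaks and the Si1-O8 bond forms. N5-C2 rises to a double bond, and C2-O8 drops to a single bond. The methyl group on C2, the three methyl groups on Si1 and the pyridine ring on N5 stay where they are drawn.

The product is a silyl imidate: O8 now bears Si1, and N5 now bears the pyridine ring and its double bond to C2.

The geometries come from B3LYP-D3(BJ)/def2-SVP; the barriers, electronic energies in the gas phase, count from the reactant at its lowest located minimum. This step's barrier reads 16.5 kcal/mol at M06-2X/def2-TZVP and 15.7 kcal/mol at ωB97M-V/def2-TZVP, a move by -0.8 kcal/mol. That move has a median of -1.3 kcal/mol in its class (92 steps computed alike) and runs from -1.7 kcal/mol to -0.8 kcal/mol in eight of ten: this step lies at the upper edge of that span. What to allow for on a next step of this class computed alike: 0.5 kcal/mol around the barrier at M06-2X/def2-TZVP with the class's median added, as in eight of ten or more of these steps. This step's own sum, 15.2 kcal/mol, misses its barrier at ωB97M-V/def2-TZVP by 0.5 kcal/mol: within the allowance; taken as it is, the barrier at M06-2X/def2-TZVP misses that at ωB97M-V/def2-TZVP by 0.8 kcal/mol; this step is one of the 92 steps counted.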